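`N#Cc1cccc(/[C:5](=[CH:4]/[CH:6]=[CH2:7])[CH:9]=[CH2:3])c1>>N#Cc1cccc([C:5]2=[CH:9][CH2:3][CH2:7][CH:6]=[CH:4]2)c1`

`c1ccc(O/[C:5](=[CH:4]/[CH:6]=[CH2:7])[CH:9]=[CH2:3])cc1>>c1ccc(O[C:5]2=[CH:9][CH2:3][CH2:7][CH:6]=[CH:4]2)cc1`

Each of the two reactions drawn here, read from left to right, is a 6 pi electrocyclic ring closure.

Both the 3-cyanophenyl member and the phenoxy member keep the same reacting skeleton: an open chain of six carbons, C3, C9, C5, C4, C6, C7 in that sequence, with double bonds between C3 and C9, between C5 and C4, and between C6 and C7. C3 and C7, the two chain ends, are methylene carbons. In both reactions these ends join: C7-C3 forms and closes the ring, and no bond breaks. The double bonds of the chain shift in the same step. C9-C3, C4-C5 and C7-C6 each drop to a single bond, while C5-C9 and C6-C4 each rise to a double bond. The one group that differs stands on C5, an inner atom of the chain that joins neither end: C5 is bonded to C9, and C9 to the end C3, while three bonds separate C5 from C7 along the chain. In the 3-cyanophenyl member C5 carries a phenyl ring directly through a ring carbon, with a cyano group at the meta position of that ring. In the phenoxy member C5 carries an oxygen atom, which bears an unsubstituted phenyl ring. Each product is a new six-membered carbon ring with two conjugated double bonds, and the group stays on its ring carbon.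

No structure is optimised anew for either level: the geometries are those of B3LYP-D3(BJ)/def2-SVP; every barrier below is an electronic energy in the gas phase; the zero of both barriers is the reactant at its lowest located minimum; which barrier is the lower is said only for gaps over 1.0 kcal/mol. For the 3-cyanophenyl member the barrier at B3LYP-D3(BJ)/def2-SVP is 26.6 kcal/mol, for the phenoxy member it is 27.9 kcal/mol: the two lie 1.3 kcal/mol apart, and the 3-cyanophenyl member has the lower barrier. The barriers at ωB97M-V/def2-TZVP are 29.2 kcal/mol for the 3-cyanophenyl member and 30.2 kcal/mol for the phenoxy member; with 1.0 kcal/mol between the two, the barriers are too close to call. Between B3LYP-D3(BJ)/def2-SVP and ωB97M-V/def2-TZVP the two barriers move by +2.6 kcal/mol (the 3-cyanophenyl member) and +2.3 kcal/mol (the phenoxy member); taken as the phenoxy member's barrier less the 3-cyanophenyl member's, the gap is +1.3 kcal/mol at B3LYP-D3(BJ)/def2-SVP and +1.0 kcal/mol at ωB97M-V/def2-TZVP, a move of 0.3 kcal/mol. Over 108 counted pairs, made of 88 reactions of this class, the median size of a barrier's move is 2.4 kcal/mol, that of a gap's move 0.7 kcal/mol; 1.4 kcal/mol or less is the move of eight gaps in ten; counted over the 74 pairs whose gap is called at B3LYP-D3(BJ)/def2-SVP: the same order at ωB97M-V/def2-TZVP in 47, the other order in none, too close to call in 27; the count takes in this pair too. When a further pair of the class is taken up, the gap at B3LYP-D3(BJ)/def2-SVP carries over to ωB97M-V/def2-TZVP as it is, within 1.4 kcal/mol in eight cases of ten; against a gap's 0.7 kcal/mol, a barrier's own median move is 2.4 kcal/mol: twice as much or more; none of these numbers says how accurate either level is. Here the gap moves by 0.3 kcal/mol, which is within the allowance of 1.4 kcal/mol; the order of the two is called at B3LYP-D3(BJ)/def2-SVP and too close to call at ωB97M-V/def2-TZVP.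

How often such an estimate holds was counted on some computed cases of the class; for further cases it may hold less often.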